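In `C1(=O)Nc2c([C@]1(c1ccccc1)c1c([c:4]c(c(c1)C)OC[CH:2]=[CH2:1])NS(c1ccc(cc1)Oc1ccccc1)(=O)=O)cccc2>>c1cc(S(=O)(=O)Nc2c([C@@]3(C(=O)Nc4ccccc43)c3ccccc3)cc(C)c3OC[C@@H:2]([CH2:1])[c:4]23)ccc1Oc1ccccc1`, the open valence stands on C4, a carbon of the central benzene ring that carries no hydrogen. One ring neighbour of C4 bears the sulfonamide nitrogen, whose sulfonyl group carries a phenoxyphenyl ring; the other bears the ether oxygen of the allyl group. Next to the ether carbon stands a ring methyl group, and next to the nitrogen-bearing carbon stands the quaternary carbon of the oxindole unit, which also carries a phenyl group. Within the allyl group, a methylene carbon joins the oxygen to C2, and C2 is doubly bonded to the terminal carbon C1.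

In kind, the step is an attack of an aryl radical on an allyl group that closes a five-membered ring. C2-C4 forms, and C1-C2 turns into a single bond. In the product, C2 carries a hydrogen and lies in the new ring, while C1 is an exocyclic methylene carbon with the open valence.

How far apart are C2 and C4 in the transition structure, and how much has C1-C2 changed there? The computed saddle point shows C2-C4 measuring 2.32 Å at the saddle point, beside C1-C2 at 1.34 Å at the transition state. For comparison, the computation returns C1-C2 measuring 1.33 Å at the start of the path. The closed ring shows C2-C4 measuring 1.52 Å at the path's product end, next to C1-C2 measuring 1.48 Å in the path's last minimum.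

How high is the barrier, and where does the step end? For the energies, the measure is gas-phase electronic energy, from the minimum at the start of the path. Behind energies and structures stands a neural network potential, OrbMol v2. The ring closure has a 1.1 kcal/mol barrier. The step as a whole has a reaction energy that comes to -35.1 kcal/mol from the first minimum to the last. A single starting conformer lies behind the barrier. The potential was fitted to ωB97M-V with def2-TZVPD.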